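`C[N:2](C)[C@@:4]1(COc2ccccc2)[N:7]=[N:9]1`

A: The bonds to break are C4-N7 and C4-N9, and none is drawn as forming: `C[N:2](C)[C@@:4]1(COc2ccccc2)[N:7]=[N:9]1>>C[N:2](C)[C:4]COc1ccccc1.[N:7]#[N:9]`.

B: Name the step.

A: As drawn, from left to right, this step is a loss of dinitrogen from a diazirine to a carbene.

B: What does the left side hold?

A: The reactant carries a three-membered ring. C4, N7 and N9 are its members, with N7-N9 drawn as a double bond. C4 also bears N2, which holds two methyl groups, and a methylene carbon that leads through an ether oxygen to a phenyl ring. That gives C4 four neighbours on the left: N2, N7, N9 and the methylene carbon.

B: And the right side?

A: N7 and N9 leave as dinitrogen, with N7-N9 drawn as a triple bond. C4 stays with two neighbours, N2 and the methylene carbon. The drawing leaves the methyl groups, the ether oxygen and the phenyl ring as they are.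

B: What does the drawing do at N2?

A: N2 has the same three neighbours on both sides: C4 and the two methyl carbons. N2-C4 is drawn as a single bond on the left and on the right.

B: So one molecule gives two, and the two bonds to break share C4. What are the terms for walking the path?

A: The level is B3LYP-D3(BJ)/def2-SVP in the gas phase and the energies are given in electronic energy, unless something else is named; a barrier is counted from the minimum at the reactant end of the path. The charges are IAO charges and the bond orders are of Wiberg's kind, in the IAO basis.

B: Where does the transition state lie?

A: The transition state lies at 25% of the stretch of the path in which the bonds change.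

B: How far have the bond changes come there?

A: Judged by how far the bond changes have come at the transition state, 33% on average (under 40% early, over 60% late), the transition state is early; the per cent of the stretch says where it lies on the way, which is another measure.

B: How high is that point?

A: The calculation finds a 15.1 kcal/mol barrier in electronic energy above the minimum at the reactant end of the path at B3LYP-D3(BJ)/def2-SVP in the gas phase. Beside it stands an 18.5 kcal/mol barrier in electronic energy above the minimum at the reactant end of the path at ωB97M-V/def2-TZVP//B3LYP-D3(BJ)/def2-SVP in the gas phase. The path has a single stage.

B: Stay with C4. Past the transition state, how far are N7 and N9 from it?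

A: At 49% of the stretch of the path in which the bonds change the electronic energy at B3LYP-D3(BJ)/def2-SVP in the gas phase is 5.7 kcal/mol above the minimum at the reactant end of the path, with C4-N7 at 1.96 Å (bond order 0.35), C4-N9 at 2.27 Å (0.24).

B: And toward the close of the stretch, what bond orders remain from C4 to N7 and N9?

A: At 97% of that stretch the energy is -12.8 kcal/mol, with C4-N7 at 2.55 Å (bond order 0.06), C4-N9 at 2.80 Å (0.04). The point at 97% of that stretch is not the path's end: its energy stands 8.5 kcal/mol above the minimum at the product end of the path. The step has a -21.3 kcal/mol reaction energy in electronic energy between the minima at the two ends of the path at B3LYP-D3(BJ)/def2-SVP in the gas phase.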